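The reactant `C[C:2]1=[C:8](c2ccccc2F)[N:3](C)[C:7](=[O:1])[C:6]1=O` is a five-membered ring with one nitrogen and four carbons. N3 carries a methyl group, C8 beside it carries an ortho-fluorophenyl group, and C2 carries a second methyl group and is double-bonded to C8. C6 and C7 are adjacent carbonyl carbons, and C7, which holds O1, is bonded to both N3 and C6. The reaction as drawn is `C[C:2]1=[C:8](c2ccccc2F)[N:3](C)[C:7](=[O:1])[C:6]1=O>>C[C:2](/[C:8](c1ccccc1F)=[N:3]/C)=[C:6]=O.[C-:7]#[O+:1]`. The step drawn here, read from left to right, is a loss of carbon monoxide from a pyrrole-2,3-dione to an imidoylketene. Both bonds to C7 in the ring, N3-C7 and C7-C6, break, and C7 leaves with O1 as carbon monoxide, `[C-]#[O+]`. In the open chain `C/[N:3]=[C:8](/[C:2](C)=[C:6]=O)c1ccccc1F`, N3-C8 rises to a double bond, C6-C2 rises to a double bond, and C2-C8 drops to a single bond.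

From these structures one would expect the main cost to lie in stretching two strong sigma bonds at once. The forecaster reasoned that repulsion between the two adjacent carbonyl groups should ease the loss of carbon monoxide. The forecaster argued that the nitrogen lone pair and the neighbouring enone should help by feeding electron density into the forming imine and ketene. The fluorophenyl group should also stabilize the developing conjugated imine. For the overall energy, the forecaster reasoned that two sigma bonds would be lost in exchange for one additional pi bond in the ketene and a strengthened bond in carbon monoxide. The conjugation gained was thought to fall short of repaying those bonds, so the step should be uphill in electronic energy.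

Barriers are counted from the reactant at its lowest located minimum; unless something else is named they are given in electronic energy, in the gas phase, at ωB97M-V/def2-TZVP//B3LYP-D3(BJ)/def2-SVP. For this saddle point the calculation gives a barrier of 47.7 kcal/mol in electronic energy above the reactant at its lowest located minimum at ωB97M-V/def2-TZVP//B3LYP-D3(BJ)/def2-SVP in the gas phase. The blind forecast of 35.0 kcal/mol for the barrier in electronic energy above the reactant at its lowest located minimum at ωB97M-V/def2-TZVP//B3LYP-D3(BJ)/def2-SVP in the gas phase came out 12.7 kcal/mol too low.

The path also has a starting point of its own, and from there the climb stands as a barrier of 47.7 kcal/mol in electronic energy above the minimum at the reactant end of the path at ωB97M-V/def2-TZVP//B3LYP-D3(BJ)/def2-SVP in the gas phase.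

The same geometries can then be taken to other levels. With the saddle point and the minima on both sides kept as optimised at B3LYP-D3(BJ)/def2-SVP, the barrier in electronic energy above the reactant at its lowest located minimum in the gas phase comes to 50.3 kcal/mol at B3LYP-D3(BJ)/def2-SVP, 47.2 kcal/mol at M06-2X/6-311+G(d,p), 47.6 kcal/mol at M06-2X/def2-TZVP, 51.3 kcal/mol at ωB97X-D/6-311+G(d,p) and 47.7 kcal/mol at ωB97M-V/def2-TZVP. Set against the geometry's own level, going from B3LYP-D3(BJ)/def2-SVP to M06-2X/6-311+G(d,p)//B3LYP-D3(BJ)/def2-SVP, in electronic energy in the gas phase, lowers the barrier, counted from the reactant at its lowest located minimum, by 3.1 kcal/mol. Likewise, going from B3LYP-D3(BJ)/def2-SVP to M06-2X/def2-TZVP//B3LYP-D3(BJ)/def2-SVP, in electronic energy in the gas phase, lowers the barrier, counted from the reactant at its lowest located minimum, by 2.7 kcal/mol. In the third comparison, going from B3LYP-D3(BJ)/def2-SVP to ωB97X-D/6-311+G(d,p)//B3LYP-D3(BJ)/def2-SVP, in electronic energy in the gas phase, moves the barrier, counted from the reactant at its lowest located minimum, by 1.0 kcal/mol, which counts as about the same.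

The step ends at the products. The path closes with a reaction energy of 32.3 kcal/mol in electronic energy between the minima at the two ends of the path at ωB97M-V/def2-TZVP//B3LYP-D3(BJ)/def2-SVP in the gas phase. Its two ends also show a reaction energy of 41.4 kcal/mol in electronic energy between the minima at the two ends of the path at B3LYP-D3(BJ)/def2-SVP in the gas phase. The separated products have a reaction energy of 32.5 kcal/mol in electronic energy between the separate, relaxed molecules of the two sides at ωB97M-V/def2-TZVP//B3LYP-D3(BJ)/def2-SVP in the gas phase. The blind forecast of 9.0 kcal/mol for the reaction energy in electronic energy between the separate, relaxed molecules of the two sides at ωB97M-V/def2-TZVP//B3LYP-D3(BJ)/def2-SVP in the gas phase came out 23.5 kcal/mol too low.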